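`CC(C)C[C:1](=[CH2:6])[CH2:3][S@@+:9](C)[CH2-:8]>>CC(C)C[C:1]([CH2:6][CH2:8][S:9]C)=[CH2:3]`

`C[S@+:9]([CH2:3][C:1](C1CCC1)=[CH2:6])[CH2-:8]>>C[S:9][CH2:8][CH2:6][C:1](C1CCC1)=[CH2:3]`

One class holds both reactions shown: taken from left to right as drawn, either one is a [2,3]-sigmatropic rearrangement of an allylic sulfonium or ammonium ylide.

The isobutyl member and the cyclobutyl member share one core. On the left-hand side of each stands a sulfonium ylide: S9 carries a positive charge and holds a methyl group, the methylene carbon C8 with its negative charge, and an allyl chain made up of C3, C1 and C6, with C6 as the terminal methylene of the double bond. On the right-hand side of each stands a neutral thioether. Its sulfur S9 holds the methyl group and C8, the chain from sulfur reads C8, C6, C1, and C3 is now the terminal methylene of the double bond. The two charges are gone.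

In both reactions C6-C8 forms and C3-S9 breaks. C1-C3 rises to a double bond, and C6-C1 drops to a single bond.

The one group that is changed stands on C1. The isobutyl member has an isobutyl group there, attached through its methylene carbon; the cyclobutyl member has a cyclobutyl group, a four-membered carbon ring attached through one ring carbon. On both sides the group sits on C1, an atom whose bonds change, and C3 and C6 stand next to C1.

Gas phase and electronic energy are common to the four reaction energies; a difference of 1.0 kcal/mol or less is too close to call; above that, the lower reaction energy is the more negative or less positive one; either member's reaction energy is a difference between the reactant and the product, each at its lowest located minimum: right-hand side less left-hand side; the same structures, those optimised at B3LYP-D3(BJ)/def2-SVP, are used at both levels.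

For the reaction energy at M06-2X/def2-TZVP the calculation returns -53.5 kcal/mol for the isobutyl member and -52.9 kcal/mol for the cyclobutyl member; neither is named as the lower, since 0.6 kcal/mol is too close to call.

At ωB97M-V/def2-TZVP the isobutyl member shows a reaction energy of -54.2 kcal/mol, the cyclobutyl member one of -53.1 kcal/mol; the two differ by 1.1 kcal/mol, with the isobutyl member the lower.

The difference, the cyclobutyl member's reaction energy less the isobutyl member's, is itself a reaction energy: that of a formal exchange, the cyclobutyl member's reaction run forwards and the isobutyl member's run backwards.

As the level changes, the isobutyl member's reaction energy shifts by -0.7 kcal/mol, the cyclobutyl member's by -0.2 kcal/mol; the difference was +0.6 kcal/mol and becomes +1.1 kcal/mol: a change of 0.5 kcal/mol.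

From 41 reactions of this class 32 pairs were formed and counted: the median sizes are 0.9 kcal/mol for the shift of a reaction energy and 0.3 kcal/mol for the change of a difference; in eight pairs out of ten the change stays at 0.7 kcal/mol or less; for the 14 pairs that can be ranked at M06-2X/def2-TZVP, the ranking at ωB97M-V/def2-TZVP is the same in 14, reversed in none and too close to call in none; this pair is one of the pairs counted for the class.

Given a further pair from this class, the difference at ωB97M-V/def2-TZVP can be put equal to the one at M06-2X/def2-TZVP, a rule that is off by 0.7 kcal/mol or less eight times out of ten; the ranking is kept in 14 of 14 ranked pairs; one reaction energy alone shifts by 0.9 kcal/mol in the median, at least double the 0.3 kcal/mol of a difference; what is measured is the change of level, not the error of either level.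

This pair: a change of 0.5 kcal/mol in the difference, within the 0.7 kcal/mol that covers eight pairs in ten; and a ranking is possible at ωB97M-V/def2-TZVP (the isobutyl member lower) but not at M06-2X/def2-TZVP.

How often such an estimate holds was counted on some computed cases of the class; for further cases it may hold less often.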